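`C1COC(/[C:1](=[O+:5]/[O-:7])[CH:2]2OCCO2)O1`

One bond to H2 has to be made and one has to be broken in `C1COC(/[C:1](=[O+:5]/[O-:7])[CH:2]2OCCO2)O1>>C1COC([C:1]([O:5][OH:7])=[C:2]2OCCO2)O1`. H2-O7 forms. H2-C2 breaks. The step drawn here, read from left to right, is a 1,4-shift of a hydrogen from the syn alkyl group of a carbonyl oxide to its end oxygen. In the reactant, C1 carries O5, and O5 carries O7, with a formal positive charge on O5 and a formal negative charge on O7. C2 is a ring carbon that stands between the two oxygens of a five-membered ring, and it holds H2. The remaining substituent on C1 is a second such ring, joined through its own carbon between two oxygens. H2 has to pass from C2 to O7, and the atoms between these two are C1 and O5. In the drawn product both formal charges are gone and O5 stays attached to O7. C2-C1 rises to a double bond, and C1-O5 drops to a single bond.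

The drawing gives no height for this barrier. The saddle point and the minima on both sides were optimised at B3LYP-D3(BJ)/def2-SVP, and every other level in this discussion is a single point on those structures. How high is the barrier at the level of the geometry, and how far does the number differ at each of the others? For what comes, read every energy as electronic energy at B3LYP-D3(BJ)/def2-SVP in the gas phase unless the sentence names something else, and every barrier as measured from the reactant at its lowest located minimum.

Take the shifts one level at a time. In electronic energy in the gas phase, the change from B3LYP-D3(BJ)/def2-SVP to M06-2X/6-31G(d)//B3LYP-D3(BJ)/def2-SVP raises the barrier, counted from the reactant at its lowest located minimum, by 1.6 kcal/mol. Next, in electronic energy in the gas phase, the change from B3LYP-D3(BJ)/def2-SVP to PBE0-D3(BJ)/def2-TZVP//B3LYP-D3(BJ)/def2-SVP lowers the barrier, counted from the reactant at its lowest located minimum, by 1.5 kcal/mol. Then, in electronic energy in the gas phase, the change from B3LYP-D3(BJ)/def2-SVP to ωB97X-D/def2-TZVP//B3LYP-D3(BJ)/def2-SVP raises the barrier, counted from the reactant at its lowest located minimum, by 1.1 kcal/mol.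

The barriers themselves remain, taken in the same order of levels. Keeping the structures of the saddle point and of the minima on both sides as B3LYP-D3(BJ)/def2-SVP gave them, the barrier in electronic energy above the reactant at its lowest located minimum in the gas phase is 22.7 kcal/mol at B3LYP-D3(BJ)/def2-SVP, 24.3 kcal/mol at M06-2X/6-31G(d), 21.2 kcal/mol at PBE0-D3(BJ)/def2-TZVP and 23.8 kcal/mol at ωB97X-D/def2-TZVP.

Now the other end of the path, the product `OOC(=C1OCCO1)C1OCCO1` set against the reactant `[O-][O+]=C(C1OCCO1)C1OCCO1`. The calculation gives a reaction energy of -29.9 kcal/mol in electronic energy between the reactant and the product, each at its lowest located minimum at B3LYP-D3(BJ)/def2-SVP in the gas phase. Next comes a reaction energy of -30.0 kcal/mol in electronic energy between the reactant and the product, each at its lowest located minimum at M06-2X/6-31G(d)//B3LYP-D3(BJ)/def2-SVP in the gas phase. Then comes a reaction energy of -30.4 kcal/mol in electronic energy between the reactant and the product, each at its lowest located minimum at PBE0-D3(BJ)/def2-TZVP//B3LYP-D3(BJ)/def2-SVP in the gas phase. The last entry is a reaction energy of -29.9 kcal/mol in electronic energy between the reactant and the product, each at its lowest located minimum at ωB97X-D/def2-TZVP//B3LYP-D3(BJ)/def2-SVP in the gas phase.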